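The cyclopropyl member: `C[C:8]#[N+:5][S-:4].C[C:1](C)=[CH:9]C1CC1>>C[C:8]1=[N:5][S:4][C@@H:9](C2CC2)[C:1]1(C)C`. The cyanomethyl member: `C[C:8]#[N+:5][S-:4].C[C:1](C)=[CH:9]CC#N>>C[C:8]1=[N:5][S:4][C@H:9](CC#N)[C:1]1(C)C`. As drawn, from left to right, either reaction is a 1,3-dipolar cycloaddition of a nitrile sulfide to an alkene.

One change between the two drawings: the group on C9. The cyclopropyl member has a cyclopropyl ring there, the cyanomethyl member a methylene carrying a cyano group. Everything else is shared. In the nitrile sulfide, C8 carries a methyl group and is triple-bonded to N5, which has the formal plus charge, and N5 is bonded to S4, which has the formal minus charge. The alkene has its double bond between C1 and C9; C1 bears two methyl groups, C9 one hydrogen and the varied group. In both members C8-C1 forms and S4-C9 forms, and no bond breaks as drawn. C8-N5, triple in the nitrile sulfide, is double in the product. C1-C9 drops to a single bond. The varied group sits directly on C9, an atom that gains a bond. In the cyanomethyl member the methylene is the atom on C9, and the cyano group stands one atom out. Each product is a neutral ring of five atoms. Going round it: S4, N5, C8, C1, C9. C8 keeps its methyl group, C1 its two methyl groups, and C9 its hydrogen and the varied group, now as a stereocentre.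

Both kinds of energy are computed on one set of geometries, optimised at B3LYP-D3(BJ)/def2-SVP, with the harmonic frequencies from there; for either member a barrier is the height above the separated molecules; no lower barrier is named where the two lie within 1.0 kcal/mol; the barriers are given at B3LYP-D3(BJ)/def2-SVP, in the gas phase, all of them; to get the zero-point-corrected energy, the harmonic vibrations' zero-point energy is added to the electronic energy. The cyclopropyl member comes to a barrier of 8.8 kcal/mol in electronic energy, the cyanomethyl member to one of 7.2 kcal/mol, a gap of 1.6 kcal/mol with the cyanomethyl member as the lower. In the zero-point-corrected energy one finds a barrier of 9.8 kcal/mol for the cyclopropyl member and of 8.5 kcal/mol for the cyanomethyl member; the gap is 1.3 kcal/mol, and the lower barrier is the cyanomethyl member's. Between electronic energy and the zero-point-corrected energy the two barriers move by +1.0 kcal/mol (the cyclopropyl member) and +1.3 kcal/mol (the cyanomethyl member): the gap (the cyanomethyl member's barrier less the cyclopropyl member's) goes from -1.6 kcal/mol to -1.3 kcal/mol and so moves by 0.3 kcal/mol. Across 522 counted pairs of 364 reactions in this class, a gap moves by 0.1 kcal/mol in the median where a barrier moves by 1.1 kcal/mol (sizes alone), and by 0.3 kcal/mol or less in eight pairs of ten; among the 284 pairs with a called gap in electronic energy the order is the same in the zero-point-corrected energy for 270, the other way round for none and too close to call for 14; this pair is one of those counted. For a further pair of this class, what the gap is in electronic energy serves as the estimate in the zero-point-corrected energy, and eight of ten stay within 0.3 kcal/mol of that; against a gap's 0.1 kcal/mol, a barrier's own median move is 1.1 kcal/mol: twice as much or more; the 0.3 kcal/mol comes from the spread of the gaps' moves and says nothing of the error of the harmonic treatment. This pair's gap moves by 0.3 kcal/mol, within the allowance of 0.3 kcal/mol; the pair's order holds: the cyanomethyl member has the lower barrier in electronic energy and in the zero-point-corrected energy.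

How often such an estimate holds was counted on some computed cases of the class; for further cases it may hold less often.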